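`CC(C)Cc1cccc[c:5]1[C:3](=O)[N:7]=[N+:2]=[N-:1]`

Let us start at the board with what is drawn. The ring carbon C5 carries the carbonyl carbon C3, and the ring carbon next to C5 carries an isobutyl group. C3 holds a doubly bonded oxygen and the azide chain, whose inner nitrogen N7 is joined to N2, with N1 at the far end. Here is the step: `CC(C)Cc1cccc[c:5]1[C:3](=O)[N:7]=[N+:2]=[N-:1]>>CC(C)Cc1cccc[c:5]1[N:7]=[C:3]=O.[N:2]#[N:1]`. As drawn, from left to right, this step is a Curtius rearrangement.

Reading the two sides against each other, we see that C5-N7 forms, C5-C3 breaks and N7-N2 breaks. The ring carbon passes from C3 to N7, and N2 and N1 leave as dinitrogen. C3 keeps its oxygen, C3-N7 rises to a double bond, and N2-N1 rises to a triple bond.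

What should such a step cost? The forecaster reasoned that the ring should push electron density toward N7 as the nitrogen-nitrogen bond lengthens. It judged that the loss of dinitrogen should be the main cost, and that the migration should add little. The forecaster thought the isobutyl group should lower the barrier slightly against an unsubstituted ring. The forecaster reasoned that the azide should store energy in its charge-separated chain. The isocyanate and dinitrogen were expected to be very stable products.

Now we want numbers. One convention comes first: energies are given in electronic energy at ωB97M-V/def2-TZVP//B3LYP-D3(BJ)/def2-SVP in the gas phase, unless something else is named, and a barrier is counted from the reactant at its lowest located minimum. At the saddle point the calculation has a 28.6 kcal/mol barrier in electronic energy above the reactant at its lowest located minimum at ωB97M-V/def2-TZVP//B3LYP-D3(BJ)/def2-SVP in the gas phase. The blind forecast of 26.0 kcal/mol for the barrier in electronic energy above the reactant at its lowest located minimum at ωB97M-V/def2-TZVP//B3LYP-D3(BJ)/def2-SVP in the gas phase was 2.6 kcal/mol too low.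

That bare electronic energy is the bottom rung of our ladder, and we now climb through the other kinds of energy. Zero-point energy is the energy of vibration that a molecule keeps even at absolute zero. Including it brings us to a 25.4 kcal/mol barrier in electronic energy with zero-point energy above the reactant at its lowest located minimum at ωB97M-V/def2-TZVP//B3LYP-D3(BJ)/def2-SVP in the gas phase. Next on the board comes a 26.0 kcal/mol barrier in enthalpy above the reactant at its lowest located minimum at ωB97M-V/def2-TZVP//B3LYP-D3(BJ)/def2-SVP in the gas phase. Then we write a 24.4 kcal/mol barrier in free energy (harmonic, 1 atm) above the reactant at its lowest located minimum at ωB97M-V/def2-TZVP//B3LYP-D3(BJ)/def2-SVP in the gas phase. A different treatment of the low modes brings a 24.8 kcal/mol barrier in free energy (low modes after Grimme, 1 atm) above the reactant at its lowest located minimum at ωB97M-V/def2-TZVP//B3LYP-D3(BJ)/def2-SVP in the gas phase. The standard state is the last thing we vary on this ladder, and we note a 24.4 kcal/mol barrier in free energy (harmonic, 1 M) above the reactant at its lowest located minimum at ωB97M-V/def2-TZVP//B3LYP-D3(BJ)/def2-SVP in the gas phase, and beside it a 24.8 kcal/mol barrier in free energy (low modes after Grimme, 1 M) above the reactant at its lowest located minimum at ωB97M-V/def2-TZVP//B3LYP-D3(BJ)/def2-SVP in the gas phase.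

What about the starting point of the count? A second one lies on the path itself, and from it we have a 28.5 kcal/mol barrier in electronic energy above the minimum at the reactant end of the path at ωB97M-V/def2-TZVP//B3LYP-D3(BJ)/def2-SVP in the gas phase.

Now to where the step leads. The path closes with a reaction energy of -49.3 kcal/mol in electronic energy between the minima at the two ends of the path at B3LYP-D3(BJ)/def2-SVP in the gas phase. We also note a reaction energy of -57.6 kcal/mol in electronic energy between the minima at the two ends of the path at ωB97M-V/def2-TZVP//B3LYP-D3(BJ)/def2-SVP in the gas phase. The calculation adds a reaction energy of -56.0 kcal/mol in electronic energy between the separate, relaxed molecules of the two sides at ωB97M-V/def2-TZVP//B3LYP-D3(BJ)/def2-SVP in the gas phase. The blind forecast of -35.0 kcal/mol for the reaction energy in electronic energy between the separate, relaxed molecules of the two sides at ωB97M-V/def2-TZVP//B3LYP-D3(BJ)/def2-SVP in the gas phase was 21.0 kcal/mol too high.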